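In `Fc1cccc([C@H:9]([CH:8]=[CH2:3])[O:6][C:2]#[N:5])c1>>Fc1cccc(/[CH:9]=[CH:8]/[CH2:3][N:5]=[C:2]=[O:6])c1`, the bond to be made is N5-C3 and the bond to be broken is O6-C9. The step drawn here, read from left to right, is a [3,3]-sigmatropic rearrangement of an allylic cyanate or thiocyanate to an isocyanate or isothiocyanate. The reactant `[CH2:3]=[CH:8][C@H:9]([O:6][C:2]#[N:5])c1cccc(F)c1` is an allylic cyanate: the oxygen O6 links the cyano group, C2 and N5, to C9. As drawn, C9 is a stereocentre and bears four different substituents: O6, a hydrogen, the vinyl group made up of C8 and C3, and a phenyl ring. That six-membered ring carries one fluorine, meta to the ring carbon joined to C9; none of its atoms is labelled, and none of its bonds stands among those that change. C3 is the methylene end of the vinyl group, and C8 is its inner carbon with one hydrogen. The atom that has to reach C3 is N5, the nitrogen at the end of the cyano group, which is bonded to C2 alone. At the saddle point the reacting atoms form a ring of six atoms: N5, C2, O6, C9, C8 and C3. Alongside the two bonds already named, four others change their order. C2-O6 rises to a double bond. N5-C2, a triple bond as drawn, drops to a double bond. C9-C8, a single bond as drawn, rises to a double bond. C8-C3 drops to a single bond. The product `[O:6]=[C:2]=[N:5][CH2:3]/[CH:8]=[CH:9]/c1cccc(F)c1` is an isocyanate, with N5 now on the methylene carbon C3 and O6 bonded to C2 alone. C9 now bears the phenyl ring and one hydrogen as an alkene carbon, and C9-C8 is drawn as a trans double bond. Counted from the reactant at its lowest located minimum: electronic energies, gas phase, geometries from B3LYP-D3(BJ)/def2-SVP throughout. 16.9 kcal/mol at M06-2X/def2-TZVP, 15.2 kcal/mol at ωB97M-V/def2-TZVP: this step's barrier moves by -1.7 kcal/mol between the two. Eight of ten of the 165 steps of its class computed alike show a move between -2.8 kcal/mol and -1.1 kcal/mol, with a median of -2.2 kcal/mol: this step lies inside that span. For a next step of this class computed alike: add the class's median to the barrier at M06-2X/def2-TZVP and allow for 1.1 kcal/mol: so near the sum came to the barrier at ωB97M-V/def2-TZVP in eight of ten or more of these steps. This step's own sum, 14.7 kcal/mol, misses its barrier at ωB97M-V/def2-TZVP by 0.5 kcal/mol: within the allowance.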